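Take the structures as drawn, and start with the groups on and next to the reacting atoms: `COC(=O)[C@:7]12C[C@](C)(SC)[C@H:6]([CH:5]=[N:2]1)[N:3]=[N:1]2>>COC(=O)[C:7]1=[N:2][CH:5]=[CH:6][C@@](C)(SC)C1.[N:3]#[N:1]`. The step drawn here, read from left to right, is a retro-Diels-Alder loss of dinitrogen from the bicyclic adduct of an azine and an alkene. What does C7 carry? It is a quaternary bridgehead carbon: the methyl ester group sits on it, and its other three bonds go to N1, to N2 and to a methylene carbon. C6, the other bridgehead, has one hydrogen, and its three remaining bonds go to N3, to C5 and to an unlabelled ring carbon that bears a methyl group and a methylthio group. That carbon is joined to the methylene carbon. How is the reactant `COC(=O)[C@:7]12C[C@](C)(SC)[C@H:6]([CH:5]=[N:2]1)[N:3]=[N:1]2` built, then? Three two-atom bridges link C7 and C6: N1 and N3 with their double bond, N2 and C5 with theirs, and the two carbons just named. Each pair of bridges makes a six-membered ring. Which bonds change? Two bonds break, C7-N1 and N3-C6, and N1-N3, a double bond in the reactant, is the triple bond of dinitrogen `N#N` in the products. The other product, `COC(=O)[C:7]1=[N:2][CH:5]=[CH:6][C@@](C)(SC)C1`, is a monocyclic six-membered ring with two new double bonds: C5-N2 drops to a single bond, and C7-N2 and C6-C5 each rise to a double bond. Geometries from B3LYP-D3(BJ)/def2-SVP; on them electronic energies in the gas phase, barriers from the reactant at its lowest located minimum. The barrier of this step: 5.1 kcal/mol at B3LYP-D3(BJ)/def2-SVP; 8.9 kcal/mol at ωB97M-V/def2-TZVP; the move, +3.8 kcal/mol. For that change the class's median is +3.3 kcal/mol over 376 steps computed alike; eight of ten lie between +2.8 kcal/mol and +3.8 kcal/mol; this step lies at the upper edge of that span. Take the barrier at B3LYP-D3(BJ)/def2-SVP of a next step computed alike and add the median of its class; the barrier at ωB97M-V/def2-TZVP should lie within 0.5 kcal/mol of that: eight of ten or more of the counted steps lay inside. Left as it stands, this step's 5.1 kcal/mol at B3LYP-D3(BJ)/def2-SVP lies 3.8 kcal/mol from its barrier at ωB97M-V/def2-TZVP; the sum with the median, 8.4 kcal/mol, is 0.5 kcal/mol off, within the allowance. The 376 steps counted include this step.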